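The diene `C[C:3]1=[CH:1]C[CH:7]=[CH:4]1` is a five-membered ring with a methylene group between C1 and C7 and a methyl group on C3. Its partner `[O:5]=[CH:2]C(F)(F)F` is an aldehyde whose carbon C2 bears a trifluoromethyl group and is doubly bonded to O5. In the product `C[C:3]1=[CH:4][C@H:7]2C[C@@H:1]1[O:5][C@H:2]2C(F)(F)F` two bonds are new: C7-C2 forms and C1-O5 forms. C4-C3 rises to a double bond, while C7-C4, C3-C1 and C2-O5 each drop to a single bond. The reacting atoms make a ring of six at the endo transition state.

How high should the climb be? The forecaster reasoned that the trifluoromethyl group would make the aldehyde a readier acceptor than an ordinary one. It reasoned that the methyl group would push electron density into the diene, and that the ring would already keep the diene in its reactive shape. The forecaster thought that uneven bond making would ease the climb further, and that the endo arrangement would cost something because of the size of the trifluoromethyl group.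

How much energy should be released? The forecaster argued that a strong carbon-oxygen double bond would be given up, so that the gain would be smaller than for an all-carbon case. It expected the bridged product to take away some more.

A convention comes before any number: unless something else is named, an energy here is an electronic energy at ωB97M-V/def2-TZVP on geometries from B3LYP-D3(BJ)/def2-SVP in the gas phase, and a barrier is counted from the separated molecules. The saddle point then stands at a barrier in electronic energy above the separated molecules at ωB97M-V/def2-TZVP//B3LYP-D3(BJ)/def2-SVP in the gas phase that comes to 10.0 kcal/mol. On the height of the climb, the blind forecast of 13.0 kcal/mol for the barrier in electronic energy above the separated molecules at ωB97M-V/def2-TZVP//B3LYP-D3(BJ)/def2-SVP in the gas phase lies 3.0 kcal/mol over the calculated value. The blind forecast of -15.0 kcal/mol for the reaction energy in electronic energy between the separate, relaxed molecules of the two sides at ωB97M-V/def2-TZVP//B3LYP-D3(BJ)/def2-SVP in the gas phase lies 6.2 kcal/mol over the calculated value.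

What does the kind of energy do to this number? In the calculation, going from electronic energy to electronic energy with zero-point energy at B3LYP-D3(BJ)/def2-SVP in the gas phase raises the barrier, counted from the separated molecules, by 2.2 kcal/mol. For the next kind, going from electronic energy to enthalpy at B3LYP-D3(BJ)/def2-SVP in the gas phase raises the barrier, counted from the separated molecules, by 1.3 kcal/mol. The harmonic treatment at one atmosphere yields a barrier in free energy (harmonic, 1 atm) above the separated molecules at ωB97M-V/def2-TZVP//B3LYP-D3(BJ)/def2-SVP in the gas phase that comes to 25.5 kcal/mol.

What is the treatment of low modes after Grimme? Each vibration's entropy is placed between that of a harmonic oscillator and that of a free rotor, closer to the rotor the softer the vibration, while zero-point energy and enthalpy stay harmonic. With it the computed result is a barrier in free energy (low modes after Grimme, 1 atm) above the separated molecules at ωB97M-V/def2-TZVP//B3LYP-D3(BJ)/def2-SVP in the gas phase that comes to 26.0 kcal/mol. Changing the standard state leads to a barrier in free energy (low modes after Grimme, 1 M) above the separated molecules at ωB97M-V/def2-TZVP//B3LYP-D3(BJ)/def2-SVP in the gas phase that comes to 24.1 kcal/mol.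

From where is the count taken? The two partners can form a complex, and from that zero the same saddle point has a barrier in electronic energy above the complex of the two partners at ωB97M-V/def2-TZVP//B3LYP-D3(BJ)/def2-SVP in the gas phase that comes to 15.3 kcal/mol.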